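Start with what is drawn. The three-nitrogen chain `C/[N:6]=[N+:4](\C)[N-:8]C1CC1` carries a methyl group on N6, a methyl group on N4 and a cyclopropyl group on N8, with a formal plus charge on N4 and a formal minus charge on N8. The other molecule, `C1[CH:7]=[CH:1]1`, is a three-membered ring whose double bond joins C7 and C1, and its third ring carbon is a methylene. On the far side of the arrow stands `C[N:6]1[N:4](C)[N:8](C2CC2)[C@H:1]2C[C@@H:7]12`, where the three nitrogens, C7 and C1 make up a five-membered ring fused to a three-membered ring. As drawn, from left to right, this step is a 1,3-dipolar cycloaddition of an azimine to an alkene. New bonds form at N6-C7 and N8-C1. C7-C1 drops to a single bond. The reacting atoms form a ring of five atoms in an endo transition state.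

How high should the barrier be? The forecaster reasoned that the double bond of the small ring was bent toward its product shape already. It expected the distortion needed to reach the transition state to be small.

And what should the whole step release? The forecaster reasoned that two new carbon-nitrogen sigma bonds would replace one nitrogen-nitrogen pi bond and one carbon-carbon pi bond. It expected the small ring to give up its tension when C1 and C7 were saturated. The forecaster judged that the weak nitrogen-nitrogen single bonds of the new ring would work against this.

What follows is electronic energy at ωB97M-V/def2-TZVP on geometries from B3LYP-D3(BJ)/def2-SVP in the gas phase wherever nothing else is named, with each barrier counted from the separated molecules. The calculation arrives at a barrier in electronic energy above the separated molecules at ωB97M-V/def2-TZVP//B3LYP-D3(BJ)/def2-SVP in the gas phase that comes to 10.0 kcal/mol. The blind forecast of 11.0 kcal/mol for the barrier in electronic energy above the separated molecules at ωB97M-V/def2-TZVP//B3LYP-D3(BJ)/def2-SVP in the gas phase lies 1.0 kcal/mol over the calculated value and counts as a hit.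

One saddle point can carry several numbers, so take the kinds of energy in turn. Next comes a barrier in electronic energy with zero-point energy above the separated molecules at ωB97M-V/def2-TZVP//B3LYP-D3(BJ)/def2-SVP in the gas phase that comes to 11.3 kcal/mol. After it stands a barrier in enthalpy above the separated molecules at ωB97M-V/def2-TZVP//B3LYP-D3(BJ)/def2-SVP in the gas phase that comes to 10.6 kcal/mol. Then comes a barrier in free energy (harmonic, 1 atm) above the separated molecules at ωB97M-V/def2-TZVP//B3LYP-D3(BJ)/def2-SVP in the gas phase that comes to 23.6 kcal/mol. A different handling of the soft vibrations gives a barrier in free energy (low modes after Grimme, 1 atm) above the separated molecules at ωB97M-V/def2-TZVP//B3LYP-D3(BJ)/def2-SVP in the gas phase that comes to 23.6 kcal/mol. For molecules dissolved in a liquid, the standard state of a free energy is a fixed concentration of each species, in place of a fixed gas pressure. With a concentration as the reference, the calculation offers a barrier in free energy (harmonic, 1 M) above the separated molecules at ωB97M-V/def2-TZVP//B3LYP-D3(BJ)/def2-SVP in the gas phase that comes to 21.7 kcal/mol. Its companion figure is a barrier in free energy (low modes after Grimme, 1 M) above the separated molecules at ωB97M-V/def2-TZVP//B3LYP-D3(BJ)/def2-SVP in the gas phase that comes to 21.7 kcal/mol.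

All of those count from the separated molecules. The complex of the two partners gives a second place to start. From that zero the climb stands at a barrier in electronic energy above the complex of the two partners at ωB97M-V/def2-TZVP//B3LYP-D3(BJ)/def2-SVP in the gas phase that comes to 14.1 kcal/mol. The same zero also yields a barrier in free energy (harmonic, 1 atm) above the complex of the two partners at ωB97M-V/def2-TZVP//B3LYP-D3(BJ)/def2-SVP in the gas phase that comes to 18.2 kcal/mol. Counted from the complex of the two partners the barrier in electronic energy at B3LYP-D3(BJ)/def2-SVP in the gas phase is 5.7 kcal/mol higher than counted from the separated molecules. Keep basis-set superposition in mind: with a double-zeta basis, partners that sit close use each other's basis functions, so the complex and the saddle point both come out a few kcal/mol too low relative to the separated molecules.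

Where does the step lead? The calculation reports a reaction energy in electronic energy between the separate, relaxed molecules of the two sides at ωB97M-V/def2-TZVP//B3LYP-D3(BJ)/def2-SVP in the gas phase that comes to -59.4 kcal/mol. The blind forecast of -47.0 kcal/mol for the reaction energy in electronic energy between the separate, relaxed molecules of the two sides at ωB97M-V/def2-TZVP//B3LYP-D3(BJ)/def2-SVP in the gas phase lies 12.4 kcal/mol over the calculated value. The path carries a reaction energy in electronic energy between the minima at the two ends of the path at ωB97M-V/def2-TZVP//B3LYP-D3(BJ)/def2-SVP in the gas phase that comes to -49.1 kcal/mol. It also carries a reaction energy in electronic energy between the minima at the two ends of the path at B3LYP-D3(BJ)/def2-SVP in the gas phase that comes to -44.4 kcal/mol.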